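`[Br:1][C:5][Br:9].O=C1OCC[C:4]1=[CH2:2]`

Two bonds have to be made in this step, C5-C2 and C5-C4, and as drawn none has to be broken. The carbon C5 of `[Br:1][C:5][Br:9]` carries the two bromine atoms Br1 and Br9 and nothing else. In `[CH2:2]=[C:4]1CCOC1=O` the methylene carbon C2 is doubly bonded to C4, and C4 is a member of the lactone ring, next to the carbonyl carbon. In the product `O=C1OCC[C@]12CC2(Br)Br` the atoms C2, C4 and C5 make up a three-membered ring, which shares C4 with the lactone ring as a spiro centre. C2-C4 drops to a single bond. The whole change reads `[Br:1][C:5][Br:9].O=C1OCC[C:4]1=[CH2:2]>>O=C1OCC[C@@:4]12[C@@:5]([Br:1])([Br:9])[CH2:2]2`.

The structures leave the quantitative side open. How high is the saddle point of this addition? From which starting point is its height to be counted, given that two molecules have to meet? How does the answer depend on the level of theory applied to fixed geometries, and on a surrounding medium?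

A convention is needed to begin with: what follows is electronic energy at ωB97M-V/def2-TZVP on geometries from B3LYP-D3(BJ)/def2-SVP in the gas phase wherever nothing else is named, with each barrier counted from the separated molecules. On that footing the calculation gives a barrier in electronic energy above the separated molecules at ωB97M-V/def2-TZVP//B3LYP-D3(BJ)/def2-SVP in the gas phase that comes to -0.2 kcal/mol.

The two partners form a complex on the way to the saddle point, and this complex is a second possible starting point. Taken from there, the same saddle point has a barrier in electronic energy above the complex of the two partners at ωB97M-V/def2-TZVP//B3LYP-D3(BJ)/def2-SVP in the gas phase that comes to 4.8 kcal/mol. The distance between the two zeros is also available at the level of the geometries: counted from the complex of the two partners the barrier in electronic energy at B3LYP-D3(BJ)/def2-SVP in the gas phase is 7.3 kcal/mol higher than counted from the separated molecules. Keep basis-set superposition in mind: with a double-zeta basis, partners that sit close use each other's basis functions, so the complex and the saddle point both come out a few kcal/mol too low relative to the separated molecules.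

The next variable is the level of theory. Here keeping the structures of the saddle point and of the minima on both sides as B3LYP-D3(BJ)/def2-SVP gave them, the barrier in electronic energy above the separated molecules in the gas phase is -5.1 kcal/mol at B3LYP-D3(BJ)/def2-SVP, -2.1 kcal/mol at B3LYP-D3(BJ)/def2-TZVP, -3.9 kcal/mol at M06-2X/6-31G(d) and -0.2 kcal/mol at ωB97M-V/def2-TZVP. Expressed as shifts against the level that produced the geometries, set against B3LYP-D3(BJ)/def2-SVP, B3LYP-D3(BJ)/def2-TZVP//B3LYP-D3(BJ)/def2-SVP raises the barrier, counted from the separated molecules, by 3.0 kcal/mol, both in electronic energy in the gas phase. For the other functional, set against B3LYP-D3(BJ)/def2-SVP, M06-2X/6-31G(d)//B3LYP-D3(BJ)/def2-SVP raises the barrier, counted from the separated molecules, by 1.2 kcal/mol, both in electronic energy in the gas phase.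

The medium comes at the end, in four continuum descriptions of two solvents. For acetonitrile in the first model, going from the gas phase to a conductor-like polarizable continuum model of acetonitrile at B3LYP-D3(BJ)/def2-SVP, in electronic energy, raises the barrier, counted from the separated molecules, by 1.5 kcal/mol. With the second model of that solvent, going from the gas phase to the SMD (solvation model based on density) continuum model of acetonitrile at B3LYP-D3(BJ)/def2-SVP, in electronic energy, moves the barrier, counted from the separated molecules, by 0.2 kcal/mol, which counts as about the same. For toluene, going from the gas phase to a conductor-like polarizable continuum model of toluene at B3LYP-D3(BJ)/def2-SVP, in electronic energy, moves the barrier, counted from the separated molecules, by 0.9 kcal/mol, which counts as about the same. Finally, going from the gas phase to the SMD (solvation model based on density) continuum model of toluene at B3LYP-D3(BJ)/def2-SVP, in electronic energy, moves the barrier, counted from the separated molecules, by 0.3 kcal/mol, which counts as about the same.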